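`CC[n:3]1[n:9][c:1](-c2ccccc2Cl)[o:2][c:5]1=O`

Which bonds change between the labelled atoms of this step, and what does each reacting atom bear at its end?

The reactant is a five-membered ring of N3, N9, C1, O2 and C5, taken in that order, and three groups sit on it: an ethyl group on N3, a phenyl group with a chlorine at its ortho position on C1, and an exocyclic carbonyl oxygen on C5. The reactant as drawn carries no formal charge. The reaction as drawn is `CC[n:3]1[n:9][c:1](-c2ccccc2Cl)[o:2][c:5]1=O>>CC[N-:3][N+:9]#[C:1]c1ccccc1Cl.O=[C:5]=[O:2]`.

As drawn, from left to right, this step is a loss of carbon dioxide from a 1,3,4-oxadiazol-2(3H)-one to a nitrile imine.

Two ring bonds break as drawn, C1-O2 and N3-C5. They lie on either side of the link between O2 and C5, and the ring comes apart into two molecules. One of them is carbon dioxide, made of C5, O2 and the former carbonyl oxygen. C5-O2 rises to a double bond, and C5 now bears two doubly bonded oxygens and no nitrogen. The other molecule is an open chain, and what is new in it is a pair of formal charges and a triple bond: N3 bears the ethyl group and a formal negative charge, N9 bears a formal positive charge, and C1-N9 is drawn as a triple bond, with the chlorophenyl group on C1.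

B3LYP-D3(BJ)/def2-SVP, gas phase, for energies, geometries and harmonic frequencies alike; in this class one molecule passes through the saddle point, and both barriers count from the reactant at its lowest located minimum. At absolute zero the vibrations still hold energy, the zero-point energy; its change up to the saddle point corrects the electronic barrier. -3.0 kcal/mol: that is the correction of this step, whose barrier is 51.2 kcal/mol in electronic energy and 48.2 kcal/mol with zero-point energy. Among 92 steps of this class the correction runs from -3.6 kcal/mol to -3.0 kcal/mol in four cases of five, with -3.3 kcal/mol as its median; the step told here lies at the upper end of that range. For a further step of the class: its electronic barrier less 3.3 kcal/mol, margin 0.3 kcal/mol: enough in at least four of five counted steps. For this step the median correction gives 47.9 kcal/mol, the computed barrier 48.2 kcal/mol: a gap of 0.3 kcal/mol, inside the margin.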